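`C/[CH:4]=[CH:2]/[CH:5]=[CH:7]\[C:9](OC(F)(F)F)=[C:8]=O`

A methyl group sits on C4 at one end of the reacting chain, and a trifluoromethoxy group sits on C9, next to the ketene carbon C8 at the other end: `C/[CH:4]=[CH:2]/[CH:5]=[CH:7]\[C:9](OC(F)(F)F)=[C:8]=O>>C[C@@H:4]1[CH:2]=[CH:5][CH:7]=[C:9](OC(F)(F)F)[C:8]1=O`.

As drawn, from left to right, this step is a six-electron ring closure of a dienylketene to a cyclohexa-2,4-dienone.

What is the molecule on the left? It is an open chain. C2-C4 and C7-C5 are double bonds, and a single bond joins C2 to C5. C7 is joined by a single bond to C9, and C9 is double-bonded to C8, which is double-bonded to oxygen. C7-C5 is drawn cis, with C2 and C9 on one side, and C2-C4 is drawn trans.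

What is the molecule on the right? It is a six-membered carbon ring with a carbonyl group, and its two substituents are the methyl and trifluoromethoxy groups.

Which bond is new? C8-C4 forms and closes the ring. No bond breaks as drawn.

How do the other bonds of the ring differ between the two sides? C2-C4 drops to a single bond, C5-C2 rises to a double bond, C7-C5 drops to a single bond, C9-C7 rises to a double bond, and C8-C9 drops to a single bond.

What does C4 carry on the right? It bears a hydrogen and the methyl group and is bonded to C2 and C8, and it is drawn as a stereocentre of one configuration.

Reaction energies are differences between the reactant and the product, each at its lowest located minimum; the comparison is of electronic energies in the gas phase; the geometries come from B3LYP-D3(BJ)/def2-SVP and stay the same at both levels.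

From B3LYP-D3(BJ)/def2-SVP to B3LYP-D3(BJ)/def2-TZVP this step's reaction energy goes from -32.2 kcal/mol to -29.0 kcal/mol; the shift is +3.2 kcal/mol.

Among the 127 steps counted for this class, shifts run from +2.5 kcal/mol to +4.2 kcal/mol in eight cases of ten, with a median of +3.3 kcal/mol; this step, one of those counted, lies inside that span.

Given a further step of the class, add 3.3 kcal/mol to the value at B3LYP-D3(BJ)/def2-SVP, and the result estimates its reaction energy at B3LYP-D3(BJ)/def2-TZVP, give or take 0.9 kcal/mol (how far the span above reaches from its median); such a margin covers the move from one level to the other and says nothing of the error left at the second.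

Worked on this step, -32.2 kcal/mol plus 3.3 kcal/mol makes -28.9 kcal/mol; the calculation at B3LYP-D3(BJ)/def2-TZVP has -29.0 kcal/mol; 0.1 kcal/mol apart, inside the margin.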